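Which groups sit at the reacting atoms of `C[C@@H:4]([CH2:6]C#N)[N+:3](C)(C)[O-:8]>>C/[CH:4]=[CH:6]\C#N.C[N:3](C)[OH:8]`? C4 carries a methyl group, a hydrogen and N3, and it is a stereocentre. N3 bears two methyl groups and O8, with a formal positive charge on N3 and a formal negative charge on O8. C6 carries the cyano group, H6 and a second hydrogen.

As drawn, from left to right, this step is a Cope elimination.

What are the molecules on each side? The one reactant, `C[C@@H:4]([CH2:6]C#N)[N+:3](C)(C)[O-:8]`, is an amine oxide. Two molecules stand on the product side: the alkene `C/[CH:4]=[CH:6]\C#N`, drawn with its methyl and cyano groups cis across the double bond, and the hydroxylamine `C[N:3](C)[OH:8]`, in which O8 bears the former H6.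

Which bonds change? H6 passes from C6 to O8: H6-C6 breaks and H6-O8 forms. C4-N3 breaks as well, and this parts the two product molecules. C6-C4 rises to a double bond.

The geometries come from B3LYP-D3(BJ)/def2-SVP and stay the same at both levels; electronic energies in the gas phase are used throughout; a reaction energy is the difference between the separate, relaxed molecules of the two sides.

This step's reaction energy reads 3.7 kcal/mol at B3LYP-D3(BJ)/def2-SVP and 1.3 kcal/mol at B3LYP-D3(BJ)/def2-TZVP; that is a shift of -2.4 kcal/mol.

In this class, with 61 steps counted, the median shift is -3.0 kcal/mol and eight of ten fall between -4.3 kcal/mol and -2.0 kcal/mol; among those counted, this step lies inside that span.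

Given a further step of the class, the reaction energy at B3LYP-D3(BJ)/def2-TZVP is estimated as the one at B3LYP-D3(BJ)/def2-SVP less 3.0 kcal/mol, give or take 1.3 kcal/mol, as far as that span reaches from the median; it is the shift's spread that the margin measures: how near either level comes to the true value is another matter.

On this step: 3.7 kcal/mol less 3.0 kcal/mol gives 0.7 kcal/mol; the value computed at B3LYP-D3(BJ)/def2-TZVP is 1.3 kcal/mol; the difference, 0.6 kcal/mol, is inside the margin.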